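`C[CH:1]=[C:9]=O.O=[C:3]=[CH:8]Cl`

C1-C3 and C9-C8 are the bonds to make in `C[CH:1]=[C:9]=O.O=[C:3]=[CH:8]Cl>>C[C@H:1]1[C:9](=O)[C@H:8](Cl)[C:3]1=O`. The step drawn here, read from left to right, is a [2+2] cycloaddition of two ketenes to a cyclobutane-1,3-dione. Left side, two ketenes. `C[CH:1]=[C:9]=O` has its methyl group and one hydrogen on C1, which is double-bonded to C9, the carbon that carries the oxygen. `O=[C:3]=[CH:8]Cl` has a chlorine and one hydrogen on C8, which is double-bonded to C3, the carbon that carries the oxygen. Right side, one molecule: `C[C@H:1]1[C:9](=O)[C@H:8](Cl)[C:3]1=O`. Its ring has four atoms, all carbon. C1 and C8 stand opposite each other in the ring, and so do the carbonyl carbons C9 and C3. Each new bond joins the oxygen-bearing carbon of one ketene to the substituted end of the other: C3 to C1, C9 to C8. Nothing is gone outright: C1-C9 drops to a single bond, and C8-C3 drops to a single bond. C1 and C8 are stereocentres as drawn. A reaction energy is the difference between the separate, relaxed molecules of the two sides; the energies are electronic, in the gas phase; only the level of the energy changes: the geometries are those of B3LYP-D3(BJ)/def2-SVP. For this step the calculation gives a reaction energy of -31.8 kcal/mol at B3LYP-D3(BJ)/def2-SVP and of -25.7 kcal/mol at B3LYP-D3(BJ)/def2-TZVP: a shift of +6.1 kcal/mol. Over 52 counted steps of this class, the same change of level shifts the reaction energy by +6.9 kcal/mol in the median, by +6.0 kcal/mol to +8.0 kcal/mol in eight of ten; this step is not among those counted; it lies inside that span. On a further step of the class, add 6.9 kcal/mol to the value at B3LYP-D3(BJ)/def2-SVP, and the result estimates its reaction energy at B3LYP-D3(BJ)/def2-TZVP, give or take 1.1 kcal/mol (how far the span above reaches from its median); the margin is on the shift between the two levels alone, not on how accurate either level is. This step by the rule: -31.8 kcal/mol plus 6.9 kcal/mol comes to -24.9 kcal/mol; at B3LYP-D3(BJ)/def2-TZVP the calculation gives -25.7 kcal/mol; 0.8 kcal/mol apart, inside the margin. On the same geometries the more reliable ωB97M-V/def2-TZVP gives this step a reaction energy of -31.4 kcal/mol.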